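The bonds to be made in `CC(=O)[N-:9][N+:6](C)=[CH2:7].COC[CH:4]=[CH2:3]>>COC[C@H:4]1[CH2:7][N:6](C)[N:9](C(C)=O)[CH2:3]1` are C7-C4 and N9-C3. No bond is lost outright: C7-N6 drops to a single bond, and C4-C3 drops to a single bond. The step drawn here, read from left to right, is a 1,3-dipolar cycloaddition of an azomethine imine to an alkene. The dipole `[CH2:7]=[N+:6](C)[N-:9]C(C)=O` is a chain of three atoms, C7, N6 and N9. C7 is a methylene end, joined by its double bond to N6. N6 is the middle atom, and it carries a methyl group and the formal positive charge. N9, at the other end, carries the formal negative charge and an acetyl group, attached through the carbonyl carbon. The alkene `[CH2:3]=[CH:4]COC` has two unlike ends. C3 is a terminal methylene carbon with two hydrogens. C4 bears one hydrogen and the methoxymethyl group, whose ether oxygen lies one carbon away from C4. New in the product `COC[C@H:4]1[CH2:7][N:6](C)[N:9](C(C)=O)[CH2:3]1` is a saturated five-membered ring of three carbons and two nitrogens, and both formal charges are gone. C7 and C3 are now ring methylene carbons, C4 is a ring stereocentre carrying the methoxymethyl group and one hydrogen, and N6 and N9 are neutral ring nitrogens with the methyl and acetyl groups. In this class two molecules meet at the saddle point; level, geometries and harmonic frequencies: B3LYP-D3(BJ)/def2-SVP; ideal gases, 298.15 K, 1 atm each; barriers count from the separated molecules. Three terms lead from the electronic barrier to the free energy of activation: zero-point energy, thermal enthalpy, and minus the temperature times the entropy, each as a change. A correction of +14.6 kcal/mol leads from this step's barrier of 6.3 kcal/mol in electronic energy to 20.9 kcal/mol in free energy. The entropy term alone comes to +13.6 kcal/mol: at the saddle point two molecules move as one unit, and free motion has turned into vibration. Over 101 counted steps of the class: a median correction of +14.6 kcal/mol, +13.8 kcal/mol to +15.4 kcal/mol for four in five; this step's correction lies inside that range. With 14.6 kcal/mol added, the electronic barrier met the barrier in free energy within 0.8 kcal/mol in at least four of five counted steps; the same serves for a further step of the class. Checked on this step itself: 20.9 kcal/mol from the rule, 20.9 kcal/mol from the calculation, a distance of 0.0 kcal/mol, inside the margin.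

How often such an estimate holds was counted on some computed cases of the class; for further cases it may hold less often.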